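`CC(C)(c1ccco1)[C:8]#[CH:2].C[BH:9]C>>CC(C)(c1ccco1)[C:8](=[CH2:2])[B:9](C)C`

`CC(C)(c1ccoc1)[C:8]#[CH:2].C[BH:9]C>>CC(C)(c1ccoc1)[C:8](=[CH2:2])[B:9](C)C`

The pair shown is made of two reactions of a single class: each time, from left to right as drawn, a hydroboration of an alkyne by a free monomeric borane, boron and hydrogen adding to one side over four centres.

The 2-furyl member and the 3-furyl member start from the same borane, with two methyl groups and the hydrogen H9 on boron B9, and the same alkyne end, with terminal carbon C2 triple-bonded to C8. The left-hand side of each reaction holds two separate molecules, this borane and an alkyne. The right-hand side holds one molecule, an alkene with the boron on C8. That molecule has C8-B9 and C2-H9, which are absent on the left-hand side, and B9-H9 is gone. C8-C2 is a triple bond on the left and a double bond on the right, where C2 is a methylene end.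

The one group that is changed is the furyl ring, through the ring atom that attaches it. In the 2-furyl member that atom is the ring carbon bonded to the ring oxygen. In the 3-furyl member it is a ring carbon with another carbon between it and the oxygen. On each side of both reactions the ring stands on the carbon with the two methyl groups, and that carbon is bonded to C8, which places the ring one atom away from C8.

Which member has the lower, that is the more negative, reaction energy is said only for differences above 1.0 kcal/mol; a reaction energy is, for both members, the difference between the separate, relaxed molecules of the two sides, left-hand side subtracted from right-hand side; the reaction energies compared are electronic ones, from the single level B3LYP-D3(BJ)/def2-SVP; structures are not part of the comparison: reactants and products are the gas-phase ones in both media.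

In the gas phase the reaction energy of the 2-furyl member is -51.7 kcal/mol and that of the 3-furyl member -50.8 kcal/mol: too close to call, the difference being 0.9 kcal/mol.

In a conductor-like polarizable continuum model of acetonitrile, -50.2 kcal/mol is computed as the reaction energy of the 2-furyl member, -48.7 kcal/mol as that of the 3-furyl member; the two differ by 1.5 kcal/mol, with the 2-furyl member the lower.

The difference, the 3-furyl member's reaction energy less the 2-furyl member's, is itself a reaction energy: that of a formal exchange, the 3-furyl member's reaction run forwards and the 2-furyl member's run backwards.

Putting the conductor-like model of acetonitrile in place of the gas phase shifts the 2-furyl member's reaction energy by +1.5 kcal/mol and the 3-furyl member's by +2.1 kcal/mol: the difference goes from +0.9 kcal/mol to +1.5 kcal/mol, a change of 0.6 kcal/mol.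

The count for this class covers 75 pairs built from 50 reactions: signs aside, the median is 2.0 kcal/mol for a reaction energy's shift and 0.2 kcal/mol for a difference's change, and 0.5 kcal/mol bounds the change in eight pairs out of ten; a lower member is named in the gas phase in 50 pairs; in the conductor-like model of acetonitrile that member stays lower in 48, gives way in none, and the call is too close in 2; this pair is one of the pairs counted for the class.

Looking ahead to the next pair of this class, carry the difference in the gas phase over unchanged; eight times out of ten the difference in the conductor-like model of acetonitrile lies within 0.5 kcal/mol of that; of the 50 ranked pairs the ranking survives in 48; a difference changes by 0.2 kcal/mol in the median, a reaction energy on its own shifts by 2.0 kcal/mol: at least twice as much; the accuracy of the continuum model is not what these counts test.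

For this pair the rule is off by 0.6 kcal/mol, a miss outside the 0.5 kcal/mol that covers eight pairs in ten; the call is too close in the gas phase; in the conductor-like model of acetonitrile the lower reaction energy belongs to the 2-furyl member.

How often such an estimate holds was counted on some computed cases of the class; for further cases it may hold less often.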